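`c1csc([C:7]#[N+:8][O-:9])c1.CS(=O)(=O)[C:3](C)=[CH2:4]`

Two bonds have to be made in this case, C7-C3 and O9-C4; the drawing marks none as broken outright. The reaction as drawn is `c1csc([C:7]#[N+:8][O-:9])c1.CS(=O)(=O)[C:3](C)=[CH2:4]>>CS(=O)(=O)[C@:3]1(C)[C:7](c2cccs2)=[N:8][O:9][CH2:4]1`. As drawn, from left to right, this step is a 1,3-dipolar cycloaddition of a nitrile oxide to an alkene.

The nitrile oxide `c1csc([C:7]#[N+:8][O-:9])c1` offers a chain of three atoms. C7 carries the thiophene ring and is triply bonded to N8, which bears the formal positive charge, and N8 is singly bonded to O9, which bears the formal negative charge. The alkene `CS(=O)(=O)[C:3](C)=[CH2:4]` has its double bond between C3 and C4: C3 bears a methyl group and the methylsulfonyl group, and C4 is a methylene end. In the product, `CS(=O)(=O)[C@:3]1(C)[C:7](c2cccs2)=[N:8][O:9][CH2:4]1`, the atoms C3, C7, N8, O9 and C4 make up a ring of five atoms. N8 stands between C7 and O9 in that ring, so the new ring holds the whole chain of the nitrile oxide. C3 there holds the methyl group, the methylsulfonyl group, C4 and C7. C3-C4 drops to a single bond. C7-N8, drawn triple in the nitrile oxide, is drawn double in the ring, and O9-N8 is drawn single on both sides. The formal charges are gone. What the drawing leaves open is the course of the path, and for that the calculation has to speak.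

In what follows, energies are given in electronic energy at B3LYP-D3(BJ)/def2-SVP in the gas phase and a barrier is counted from the complex of the two partners, unless something else is named. Further, by bond order is meant the Wiberg bond order in the IAO basis.

The atoms to watch are the pairs C7 with C3 and O9 with C4: 26% of the way along the stretch of the path in which the bonds change, the electronic energy at B3LYP-D3(BJ)/def2-SVP in the gas phase lies 12.7 kcal/mol above the complex of the two partners; C7-C3 measures 2.44 Å (bond order 0.13), O9-C4 measures 2.24 Å (0.18).

Where does the transition state lie? The transition state is reached at 41% of the stretch of the path in which the bonds change. How far have the two forming bonds come at that saddle point? At the transition state the two forming bonds stand, on average, at 31% of their change in bond order; under 40% counts as early and over 60% as late, so it is early; the per cent of the stretch measures something else, the place on the way. And how high is it? The saddle point carries a barrier of 14.7 kcal/mol above the complex of the two partners, in electronic energy at B3LYP-D3(BJ)/def2-SVP in the gas phase. Beside it stands a barrier of 17.3 kcal/mol above the complex of the two partners, in electronic energy at ωB97M-V/def2-TZVP//B3LYP-D3(BJ)/def2-SVP in the gas phase.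

Do C7-C3 and O9-C4 change together or one after the other? Along the path O9-C4 and C7-C3 change together. Along the path the bonds change in one stage.

Beyond the saddle point, the pairs C7 with C3 and O9 with C4 are again the atoms to watch: 51% of the way along the stretch of the path in which the bonds change, the electronic energy at B3LYP-D3(BJ)/def2-SVP in the gas phase lies 13.5 kcal/mol above the complex of the two partners; C7-C3 measures 2.15 Å (bond order 0.41), O9-C4 measures 1.99 Å (0.44).

The point at 51% of that stretch is not the path's end: its energy stands 45.2 kcal/mol above the minimum at the product end of the path. For the step the calculation gives a reaction energy of -31.7 kcal/mol between the minima at the two ends of the path, in electronic energy at B3LYP-D3(BJ)/def2-SVP in the gas phase. B3LYP-D3(BJ)/def2-SVP puts this step's reaction energy too high: on the same geometries ωB97M-V/def2-TZVP gives -39.4 kcal/mol.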